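`[H]/N=[C:3](\C)[CH:8](/[CH:1]=[CH:10]\[NH2:6])[NH2:4]`

On C8 of the reactant `[H]/N=[C:3](\C)[CH:8](/[CH:1]=[CH:10]\[NH2:6])[NH2:4]` sit a single hydrogen and the amino group N4; its neighbour C3 is an imine carbon bearing a methyl group, and its other neighbour C1 is doubly bonded to C10, which carries the amino group N6. The step as drawn is `[H]/N=[C:3](\C)[CH:8](/[CH:1]=[CH:10]\[NH2:6])[NH2:4]>>[H]/[N:6]=[CH:10]/[CH:1]=[CH:8]\[NH2:4].[H]/N=[CH:3]\C`. A carbon-hydrogen bond forms, a carbon-carbon bond breaks, a hydrogen-nitrogen bond breaks, a carbon-carbon single bond becomes a double bond, a carbon-nitrogen single bond becomes a double bond and a carbon-carbon double bond becomes a single bond: this step and the other members of its class, steps that start from one molecule, taken from a public data set and computed anew, share this pattern of bonds. The sorting looks at the changing bonds and at which of them share an atom, at nothing beyond in the molecule; the members hold up to 9 non-hydrogen atoms. One molecule enters this step and two leave it. H6, one of the two hydrogens on N6, passes to C3: N6-H6 breaks and C3-H6 forms. C3-C8 breaks as well, which parts the imine unit with its methyl group from the chain of N6, C10, C1, C8 and N4. Along that chain, C10-N6 rises to a double bond, C10-C1 drops to a single bond and C1-C8 rises to a double bond. At the saddle point, six of the seven named atoms, H6, N6, C10, C1, C8 and C3, form a ring, and N4 lies outside it. The open-chain product has a new imine end at N6, which now bears one hydrogen, and a new alkene end at C8, which holds N4. In the other product, C3 now bears the former H6 beside its methyl group and its imine nitrogen. Both barriers are electronic energies in the gas phase, counted from the minimum at the reactant end of the path, on geometries from B3LYP-D3(BJ)/def2-SVP. This step's barrier reads 49.9 kcal/mol at B3LYP-D3(BJ)/def2-SVP and 58.5 kcal/mol at ωB97M-V/def2-TZVP, a move by +8.6 kcal/mol. For that change the class's median is +6.8 kcal/mol over 30 steps computed alike; eight of ten lie between +3.5 kcal/mol and +9.2 kcal/mol; this step lies inside that span. What carries over to a next step computed alike is the barrier at B3LYP-D3(BJ)/def2-SVP plus the class's median, with an allowance of 3.3 kcal/mol, as an estimate of the barrier at ωB97M-V/def2-TZVP: it held in eight of ten or more of these steps. Taken as it is, this step's barrier at B3LYP-D3(BJ)/def2-SVP misses the one at ωB97M-V/def2-TZVP by 8.6 kcal/mol; the sum with the median, 56.7 kcal/mol, is 1.8 kcal/mol off, within the allowance. This step is one of the 30 steps counted.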